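The diene `[CH2:2]=[CH:8][CH:9]=[CH2:1]` has four carbons in a row, C2, C8, C9 and C1, and carries no substituent on any of them: its two ends are plain methylene groups, and its inner carbons C8 and C9 each bear one hydrogen. The imine `C/[N:3]=[CH:4]/C1CC1` is the partner with substituents. Its nitrogen N3 bears a methyl group, its carbon C4 bears a cyclopropyl group and one hydrogen, and the two groups stand trans across the carbon-nitrogen double bond as drawn.

The reaction as drawn is `[CH2:2]=[CH:8][CH:9]=[CH2:1].C/[N:3]=[CH:4]/C1CC1>>C[N:3]1[CH2:1][CH:9]=[CH:8][CH2:2][C@@H:4]1C1CC1`. Two bonds form, C2-C4 and C1-N3. C4-N3 drops to a single bond, C2-C8 and C9-C1 drop to single bonds, and C8-C9 rises to a double bond. A ring of six atoms closes in the product `C[N:3]1[CH2:1][CH:9]=[CH:8][CH2:2][C@@H:4]1C1CC1`, with the methyl group on N3 and the cyclopropyl group on the neighbouring ring atom C4. The two rival paths make the same bonds and reach the same drawn product. They go by two names, exo and endo, with the cyclopropyl group on C4 as the reference group.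

The forecaster reasoned that each path would tuck one of the two groups beneath the diene. The forecaster argued that the imine would offer no carbonyl or other pi system for a stabilizing contact with the diene. It reasoned that the cyclopropyl group would be less tolerable beneath the diene than the smaller methyl group on nitrogen. The forecaster expected that the exo transition state would lie below the endo one by a small margin.

Unless the sentence names something else, read every energy as electronic energy at ωB97M-V/def2-TZVP on geometries from B3LYP-D3(BJ)/def2-SVP in the gas phase and every barrier as measured from the separated molecules. For the sign of the gap, the blind forecast that the exo path would have the lower barrier holds: the barrier in electronic energy above the separated molecules at ωB97M-V/def2-TZVP//B3LYP-D3(BJ)/def2-SVP in the gas phase on the exo path, 25.2 kcal/mol, is lower than that on the endo path, 28.2 kcal/mol. The blind forecast of 1.2 kcal/mol for the gap by which the exo path would lie below the other, both barriers taken in electronic energy above the separated molecules at ωB97M-V/def2-TZVP//B3LYP-D3(BJ)/def2-SVP in the gas phase, came out 1.8 kcal/mol too small, which counts as a hit.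

Next come the two saddle points. Here bond orders are Wiberg bond orders in the IAO basis, at B3LYP-D3(BJ)/def2-SVP. The exo structure has C2-C4 at 2.65 Å and C1-N3 at 1.82 Å at the exo transition state. In bond order, C2-C4 has covered 22% of the way to its product bond order, and C1-N3 has covered 55% of the way to its product bond order. Turning to the endo path, the optimised structure has C2-C4 at 2.25 Å and C1-N3 at 2.00 Å at the endo transition state. On that path, C2-C4 has covered 36% of the way to its product bond order, and C1-N3 has covered 46% of the way to its product bond order.

With both saddle points described, the two paths can be set against each other. The exo path is favoured over the endo path, of the paths computed: the barrier in electronic energy above the separated molecules at ωB97M-V/def2-TZVP//B3LYP-D3(BJ)/def2-SVP in the gas phase of the endo path lies 3.0 kcal/mol above that of the exo path. A second pair of barriers stands beside these figures. The barrier in electronic energy above the separated molecules at B3LYP-D3(BJ)/def2-SVP in the gas phase on the exo path, 19.1 kcal/mol, is lower than that on the endo path, 22.3 kcal/mol.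

The new carbon-carbon bond differs between the two saddle points: C2-C4 at the endo transition state, 2.25 Å, is shorter than that bond at the exo transition state, 2.65 Å. The new carbon-nitrogen bond differs too: C1-N3 at the endo transition state, 2.00 Å, is longer than that bond at the exo transition state, 1.82 Å. Within the exo structure, at the exo transition state, C2-C4 is less advanced than C1-N3. Each saddle point also has its own place along its path: the exo transition state is early, and the endo transition state is central. The product side comes into the comparison as well: the reaction energy in electronic energy between the separate, relaxed molecules of the two sides at ωB97M-V/def2-TZVP//B3LYP-D3(BJ)/def2-SVP in the gas phase on the exo path, -32.5 kcal/mol, and that on the endo path, -32.5 kcal/mol, are about the same.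

Does the C1-N3 distance at the transition state go along with the barrier here?

In this pair the lower barrier in electronic energy above the separated molecules at ωB97M-V/def2-TZVP//B3LYP-D3(BJ)/def2-SVP in the gas phase goes with the shorter C1-N3 distance at the transition state.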